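`FC(F)(F)c1ccc(/[CH:9]=[CH:3]/[CH2:2][N:5]=[N+:7]=[N-:8])cc1`

N8-C9 forms and N5-C2 breaks in the reaction `FC(F)(F)c1ccc(/[CH:9]=[CH:3]/[CH2:2][N:5]=[N+:7]=[N-:8])cc1>>FC(F)(F)c1ccc([C@@H:9]([N:8]=[N+:7]=[N-:5])[CH:3]=[CH2:2])cc1`. As drawn, from left to right, this step is a [3,3]-sigmatropic shift of an allylic azide (Winstein rearrangement). The reactant is built on a benzene ring that carries a trifluoromethyl group and, para to it, a three-carbon chain. C9, the chain carbon attached to the ring, bears one hydrogen and is joined by a trans double bond to C3, which also bears one hydrogen. C3 is joined to the methylene carbon C2, and C2 holds the azide group through N5. Within that group, N5 is linked to the central N7, which carries the formal positive charge, and N7 is linked to the terminal N8, which carries the formal negative charge. Two further bonds change as drawn: C3-C9 drops to a single bond, and C2-C3 rises to a double bond. In the product, C9 is a stereocentre, drawn as one enantiomer, and bears a hydrogen, the benzene ring, C3 and the azide group through N8. C2 is now the methylene end of a vinyl group, and N5 is now the terminal nitrogen with the formal negative charge. Measured from the reactant at its lowest located minimum, the two barriers share one level, B3LYP-D3(BJ)/def2-SVP in the gas phase, which also gave geometries and harmonic frequencies; in this class one molecule passes through the saddle point. A barrier with zero-point energy is the electronic barrier plus the change in the energy that vibrations retain at absolute zero. A correction of -1.4 kcal/mol leads from this step's barrier of 25.7 kcal/mol in electronic energy to 24.3 kcal/mol with zero-point energy. Counted over 71 of the class's steps, the correction has a median of -1.4 kcal/mol; the middle four fifths reach from -1.6 kcal/mol to -1.1 kcal/mol; the step told here lies inside that range. A margin of 0.3 kcal/mol around the electronic barrier less 1.4 kcal/mol took in at least four in five of these steps: keep it for a further step. Here: 25.7 kcal/mol less 1.4 kcal/mol leaves 24.3 kcal/mol, against 24.3 kcal/mol computed: 0.0 kcal/mol apart, inside the margin.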